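Question: what is meant by the barrier of the cycloaddition `CO[c:6]1[cH:1][cH:2]o[cH:8]1.C1CC1[CH:5]=[O:4]>>CO[C:6]1=[CH:1][C@H:2]2O[C@@H:8]1[O:4][C@H:5]2C1CC1`, and which numbers can be quoted for it?

Answer. The bonds change within a ring of six reacting atoms: C2, C1, C6 and C8 of the furan `CO[c:6]1[cH:1][cH:2]o[cH:8]1`, and C5 and O4 of the aldehyde `[O:4]=[CH:5]C1CC1`. Two bonds form. C2-C5 is a new bond between a ring carbon next to the furan oxygen and the carbonyl carbon that carries the cyclopropyl group. C8-O4 is a new bond between the other carbon next to the furan oxygen and the carbonyl oxygen. Inside the furan, C2-C1 drops to a single bond and C6-C8 drops to a single bond, while C1-C6, whose atom C6 bears the methoxy group, rises to a double bond. In the aldehyde, C5-O4 drops to a single bond. The result is the bicyclic product `COC1=C[C@H]2O[C@@H]1O[C@H]2C1CC1`, and the saddle point located for it is the endo one.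

How high does this one saddle point lie, and how does the answer depend on the method that evaluates the same geometries? A convention has to come before any value: barriers are counted from the separated molecules; unless something else is named they are given in electronic energy, in the gas phase, at ωB97M-V/def2-TZVP//B3LYP-D3(BJ)/def2-SVP. Under that convention the calculation finds a 27.8 kcal/mol barrier in electronic energy above the separated molecules at ωB97M-V/def2-TZVP//B3LYP-D3(BJ)/def2-SVP in the gas phase.

Next come the other methods, each applied to unchanged structures. Set side by side, on the geometries optimised at B3LYP-D3(BJ)/def2-SVP, the saddle point's and those of the minima on both sides, the barrier in electronic energy above the separated molecules in the gas phase comes to 26.7 kcal/mol at B3LYP-D3(BJ)/def2-SVP, 29.6 kcal/mol at B3LYP-D3(BJ)/def2-TZVP, 22.9 kcal/mol at PBE0-D3(BJ)/def2-SVP, 29.9 kcal/mol at ωB97X-D/def2-TZVP and 27.8 kcal/mol at ωB97M-V/def2-TZVP.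

Each alternative can also be quoted as a shift against the method that produced the geometries. With the basis set exchanged, going from B3LYP-D3(BJ)/def2-SVP to B3LYP-D3(BJ)/def2-TZVP//B3LYP-D3(BJ)/def2-SVP, in electronic energy in the gas phase, raises the barrier, counted from the separated molecules, by 2.8 kcal/mol. With the functional exchanged, going from B3LYP-D3(BJ)/def2-SVP to PBE0-D3(BJ)/def2-SVP//B3LYP-D3(BJ)/def2-SVP, in electronic energy in the gas phase, lowers the barrier, counted from the separated molecules, by 3.9 kcal/mol. With both exchanged, going from B3LYP-D3(BJ)/def2-SVP to ωB97X-D/def2-TZVP//B3LYP-D3(BJ)/def2-SVP, in electronic energy in the gas phase, raises the barrier, counted from the separated molecules, by 3.2 kcal/mol.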